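As drawn in `C[C:8](=[CH2:2])[C:3](c1ccc(Cl)cc1)=[N+:6]=[N-:1]>>C[C:8]1=[C:3](c2ccc(Cl)cc2)[N:6]=[N:1][CH2:2]1`, a methyl group sits on C8 and a para-chlorophenyl group sits on C3, both on the chain between the reacting atoms C2 and N1. The step drawn here, read from left to right, is a 1,5-electrocyclisation of a vinyldiazo compound to a 3H-pyrazole. On the left stands an open-chain molecule: C2 is a terminal methylene carbon joined by a double bond to C8, and C8 is joined by a single bond to C3, which carries the diazo group. Within that group, the inner nitrogen N6 bears a formal positive charge and the terminal nitrogen N1 a formal negative charge. On the right stands a neutral five-membered ring of three carbons and two adjacent nitrogens, running C2, C8, C3, N6, N1. The new bond is C2-N1, which closes the ring between the methylene end and the terminal nitrogen. No bond breaks as drawn. C8-C3 rises to a double bond, and C2-C8 drops to a single bond. The bond from C3 to N6 is drawn double on the left and single on the right. At the new bond, C2 carries two hydrogens on both sides, and N1 carries no substituent on either side. All energies are electronic energies in the gas phase; only the level of the energy changes: the geometries are those of B3LYP-D3(BJ)/def2-SVP; by reaction energy is meant the difference between the reactant and the product, each at its lowest located minimum. At B3LYP-D3(BJ)/def2-SVP this step's reaction energy is -10.9 kcal/mol; at ωB97M-V/def2-TZVP it is -16.6 kcal/mol, a shift of -5.7 kcal/mol. Within the class, over 97 counted steps, the median shift is -6.7 kcal/mol and eight of ten fall between -7.8 kcal/mol and -5.7 kcal/mol; this step is among those counted and lies at the upper end of that span. Given a further step of the class, the estimate of the reaction energy at ωB97M-V/def2-TZVP is the value at B3LYP-D3(BJ)/def2-SVP less 6.7 kcal/mol, usually to within 1.1 kcal/mol, that span's farthest reach from its median; it is the shift's spread that the margin measures: how near either level comes to the true value is another matter. On this step: -10.9 kcal/mol less 6.7 kcal/mol gives -17.6 kcal/mol; at ωB97M-V/def2-TZVP the calculation gives -16.6 kcal/mol, 1.0 kcal/mol away, inside the margin.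

How often such an estimate holds was counted on some computed cases of the class; for further cases it may hold less often.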